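The groups at the reacting atoms can be read from the drawing, `O=C(n1c2c(n(c1=O)C(C)=C)cccc2)[C:2](=[CH2:8])C.C[CH:4]C>>C([C:2](C)[CH2:8][CH:4](C)C)(n1c(n(C(C)=C)c2c1cccc2)=O)=O`. C8 is a methylene carbon, double-bonded to C2. C2 carries a methyl group and a carbonyl group, and that carbonyl is attached to a ring nitrogen. C4 is the radical carbon of the isopropyl radical and bears two methyl groups. The step is an attack of a carbon radical on the methylene end of an alkene that bears a carbonyl group. What has to change? One bond forms, C8-C4, and C8-C2 becomes single. In the product C2 is the radical carbon.

What might one expect before any number is known? The forecaster reasoned that the isopropyl radical would be nucleophilic, since its two methyl groups should donate into the radical centre. The forecaster judged that the acyl group on the ring nitrogen would behave like an imide and should be a fairly strong acceptor. That should favour polar charge transfer at the saddle point. The forecaster expected an early transition state with a low intrinsic barrier and a long forming bond. Dispersion contacts between the partners should be partly lost at the transition state, so the forecaster expected a barrier somewhat higher than one counted from separated partners.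

These are only expectations, so each needs testing. How long is the forming bond? The optimised structure shows C8-C4 at 2.41 Å at the saddle point. The forecast of 2.33 Å for C8-C4 is 0.08 Å shorter than the calculated value. And what of the alkene bond? The three structures give C8-C2 measuring 1.33 Å at the path's reactant end, C8-C2 measuring 1.35 Å in the transition structure and C8-C2 measuring 1.49 Å at the end of the path. The new bond appears in the product with C8-C4 measuring 1.55 Å at the product end.

What is the barrier, and what stands behind the figure? The zero is the partners' complex, with gas-phase electronic energy. The source of energies and geometries is the neural network potential OrbMol v2. The climb comes out as a 5.2 kcal/mol barrier. On that height, the blind guess of 6.0 kcal/mol for the barrier lies 0.8 kcal/mol over the calculated value. One question remains: where does the step finish? The calculation puts it at a reaction energy of -30.2 kcal/mol, from one end of the path to the other. The start is one located arrangement of the partners, in one conformer, which need not be the lowest. The potential stands in for ωB97M-V/def2-TZVPD.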